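`C/[N+:3]([CH2-:9])=[CH:1]/C#N.CC(C)(C)[C:5]#[CH:2]`

Two bonds have to be made: C1-C5 forms and C9-C2 forms. Nothing is marked as breaking. The first reactant, `C/[N+:3]([CH2-:9])=[CH:1]/C#N`, carries a formally positive N3 between the carbon C1, which bears the cyano group, and the formally negative methylene end C9. The second reactant, `CC(C)(C)[C:5]#[CH:2]`, is an alkyne whose C5 bears the tert-butyl group and whose C2 bears a hydrogen. In the product `CC(C)(C)[C:5]1=[CH:2][CH2:9][N:3](C)[C@@H:1]1C#N` the drawn ring has five members: C5, C2, C9, N3 and C1. The tert-butyl group and the cyano group stand on neighbouring ring carbons. C5-C2 drops to a double bond, and C1-N3 drops to a single bond.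

That is what the drawings show. What has to be known next? How high is the saddle point between the two separate molecules and the ring? And how far does the answer depend on the level that is asked? A number means nothing until its terms are fixed. The convention is this: unless something else is named, an energy here is an electronic energy at B3LYP-D3(BJ)/def2-SVP in the gas phase, and a barrier is counted from the separated molecules. The saddle point and the minima on both sides were optimised at that level, and every other level is a single point on those structures.

For the geometry's own level the calculation finds a barrier of 1.7 kcal/mol in electronic energy above the separated molecules at B3LYP-D3(BJ)/def2-SVP in the gas phase. What do the other levels say of the same structures? One of them yields a barrier of 4.8 kcal/mol in electronic energy above the separated molecules at M06-2X/def2-TZVP//B3LYP-D3(BJ)/def2-SVP in the gas phase. Next stands a barrier of 4.3 kcal/mol in electronic energy above the separated molecules at ωB97M-V/def2-TZVP//B3LYP-D3(BJ)/def2-SVP in the gas phase. Then come two levels that share a name and differ in basis set. With the one comes a barrier of 3.6 kcal/mol in electronic energy above the separated molecules at ωB97X-D/def2-SVP//B3LYP-D3(BJ)/def2-SVP in the gas phase. With the other comes a barrier of 6.0 kcal/mol in electronic energy above the separated molecules at ωB97X-D/def2-TZVP//B3LYP-D3(BJ)/def2-SVP in the gas phase.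

What lies on the far side of the saddle point? The geometry's own level has a -72.6 kcal/mol reaction energy in electronic energy between the separate, relaxed molecules of the two sides at B3LYP-D3(BJ)/def2-SVP in the gas phase. The single points bring a -71.0 kcal/mol reaction energy in electronic energy between the separate, relaxed molecules of the two sides at M06-2X/def2-TZVP//B3LYP-D3(BJ)/def2-SVP in the gas phase and a -76.2 kcal/mol reaction energy in electronic energy between the separate, relaxed molecules of the two sides at ωB97M-V/def2-TZVP//B3LYP-D3(BJ)/def2-SVP in the gas phase. The remaining pair of levels brings a -81.6 kcal/mol reaction energy in electronic energy between the separate, relaxed molecules of the two sides at ωB97X-D/def2-SVP//B3LYP-D3(BJ)/def2-SVP in the gas phase and a -74.8 kcal/mol reaction energy in electronic energy between the separate, relaxed molecules of the two sides at ωB97X-D/def2-TZVP//B3LYP-D3(BJ)/def2-SVP in the gas phase.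

How does each barrier stand against that of the geometry's own level? Taking the levels in the same order, in electronic energy in the gas phase, the change from B3LYP-D3(BJ)/def2-SVP to M06-2X/def2-TZVP//B3LYP-D3(BJ)/def2-SVP raises the barrier, counted from the separated molecules, by 3.1 kcal/mol. In electronic energy in the gas phase, the change from B3LYP-D3(BJ)/def2-SVP to ωB97M-V/def2-TZVP//B3LYP-D3(BJ)/def2-SVP raises the barrier, counted from the separated molecules, by 2.5 kcal/mol. In electronic energy in the gas phase, the change from B3LYP-D3(BJ)/def2-SVP to ωB97X-D/def2-SVP//B3LYP-D3(BJ)/def2-SVP raises the barrier, counted from the separated molecules, by 1.8 kcal/mol. In electronic energy in the gas phase, the change from B3LYP-D3(BJ)/def2-SVP to ωB97X-D/def2-TZVP//B3LYP-D3(BJ)/def2-SVP raises the barrier, counted from the separated molecules, by 4.3 kcal/mol.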